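`O=c1o[cH:5][c:6](C(F)(F)F)[cH:9][cH:2]1.CS[C:7]#[C:8]C>>CS[C:7]1=[C:8](C)[C@H:5]2OC(=O)[C@@H:2]1[CH:9]=[C:6]2C(F)(F)F`

`O=c1o[cH:5][c:6](C(F)(F)F)[cH:9][cH:2]1.C[C:8]#[C:7]C(F)(F)F>>C[C:8]1=[C:7](C(F)(F)F)[C@@H:2]2C(=O)O[C@H:5]1[C:6](C(F)(F)F)=[CH:9]2`

One class holds both reactions shown: taken from left to right as drawn, either one is a Diels-Alder reaction of a 2-pyrone with an alkyne.

The methylthio member and the trifluoromethyl member share one left-hand molecule: the pyrone, a lactone ring with a trifluoromethyl group on C6 and hydrogen on C5, C9 and C2. The other left-hand molecule in each is an alkyne with C7 triple-bonded to C8 and a methyl group on C8. Each right-hand side is a single molecule, a bridged bicyclic system with C2 and C5 as its bridgeheads. Three bridges link these two atoms: C9 and C6; C7 and C8; the ring oxygen and the carbonyl carbon.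

Two bonds form in each reaction, C2-C7 and C5-C8, and no link between two atoms is lost. Drawn with alternating bonds, the pyrone ring has double bonds at C2-C9 and C6-C5. C2-C9 drops to a single bond and C6-C5 drops to a single bond, and C9-C6 rises to a double bond. C7-C8 is a triple bond on the left-hand side and a double bond on the right-hand side.

The one group that is changed stands on C7: a methylthio group, bound through sulfur, in the methylthio member, and a trifluoromethyl group in the trifluoromethyl member. On each side it stands directly on an atom whose bonds change: on the left-hand side on one end of the triple bond, on the right-hand side on one end of the ring double bond, at the atom joined to C2.

One definition serves both members: right-hand side less left-hand side, taken between the separate, relaxed molecules of the two sides; neither kind of energy has structures of its own: structures and harmonic frequencies are those of B3LYP-D3(BJ)/def2-SVP; a difference of 1.0 kcal/mol or less is too close to call; above that, the lower reaction energy is the more negative or less positive one; the level B3LYP-D3(BJ)/def2-SVP and the gas phase are common to the four reaction energies; the conditions behind a free energy are an ideal gas at 1 atm for each molecule, and 298.15 K; both reactions join two molecules into one; the entropy lost with the free motion of two molecules enters only the free energy, with a plus sign.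

For the reaction energy in electronic energy the calculation returns -39.2 kcal/mol for the methylthio member and -41.0 kcal/mol for the trifluoromethyl member, so that the trifluoromethyl member lies 1.8 kcal/mol lower.

The methylthio member has a reaction energy of -19.9 kcal/mol in free energy, the trifluoromethyl member one of -22.0 kcal/mol; the difference comes to 2.1 kcal/mol, and the lower value belongs to the trifluoromethyl member.

The trifluoromethyl member's reaction energy less the methylthio member's equals the energy of an exchange on paper, in which the trifluoromethyl member's reaction runs forwards and the methylthio member's backwards.

The shifts from electronic energy to free energy are +19.3 kcal/mol (the methylthio member) and +19.0 kcal/mol (the trifluoromethyl member); the difference was -1.8 kcal/mol and becomes -2.1 kcal/mol: a change of 0.3 kcal/mol.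

From 315 reactions of this class 533 pairs were formed and counted: one reaction energy shifts by 17.9 kcal/mol and a pair's difference by 0.6 kcal/mol (median sizes); in eight pairs out of ten the difference changes by 1.9 kcal/mol at most; a lower member can be named in electronic energy in 414 pairs: in free energy the same member is lower in 359, the other in 2, and the call is too close in 53; this pair is part of that count.

If a further pair from the class is to be judged, the difference in electronic energy serves as the estimate in free energy, to within 1.9 kcal/mol eight times out of ten; in 359 of the 414 ranked pairs the lower member stays the same; single reaction energies are shifted at least twice as much, 17.9 kcal/mol against 0.6 kcal/mol in the median; whether the harmonic treatment is right in itself, these counts do not say.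

In this pair the difference changes by 0.3 kcal/mol, within the rule's 1.9 kcal/mol; the ranking is the same both times: the trifluoromethyl member lies lower in electronic energy and in free energy.

How often such an estimate holds was counted on some computed cases of the class; for further cases it may hold less often.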